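`Fc1ccccc1[C:4]#[N+:1][S-:3].CS[CH:5]=[CH2:6]`

Draw the two starting materials side by side and the one difference sits on C4. One is `Fc1ccccc1[C:4]#[N+:1][S-:3]`, with a 2-fluorophenyl ring on that carbon; the other is `COC([C:4]#[N+:1][S-:3])OC`, with a dimethoxymethyl group in the same place. Each meets the same alkene, `[CH2:6]=[CH:5]SC`, which carries a thiomethyl group on C5 and has a bare methylene end at C6. Reading across to the products, `CS[C@@H:5]1[CH2:6][C:4](c2ccccc2F)=[N:1][S:3]1` and `COC(OC)[C:4]1=[N:1][S:3][C@@H:5](SC)[CH2:6]1`, C4-C6 forms and S3-C5 forms, so a ring closes through C4, N1, S3, C5 and C6. The triple bond between C4 and N1 ends up double, and C6-C5 drops to a single bond. The changed group therefore stands directly on an atom that gains a bond.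

The forecaster reasoned that a group making C4 a better acceptor would help the attack by C6. The ring was expected to conjugate with the carbon-nitrogen triple bond, and bending the dipole should give up part of that conjugation. The dimethoxymethyl group should pull electrons from C4 through its single bonds, and it would have no conjugation to surrender. The forecaster concluded that the dimethoxymethyl member would have the lower barrier, and it guessed a size for the gap.

Barriers are counted from the separated molecules; unless something else is named they are given in electronic energy, in the gas phase, at ωB97M-V/def2-TZVP//B3LYP-D3(BJ)/def2-SVP. The blind forecast that the dimethoxymethyl member would have the lower barrier holds: the barrier in electronic energy above the separated molecules at ωB97M-V/def2-TZVP//B3LYP-D3(BJ)/def2-SVP in the gas phase for the 2-fluorophenyl member, 10.8 kcal/mol, is higher than that for the dimethoxymethyl member, 7.7 kcal/mol. On the size of the difference, the blind forecast of 2.0 kcal/mol for the gap by which the dimethoxymethyl member would lie below the other, both barriers taken in electronic energy above the separated molecules at ωB97M-V/def2-TZVP//B3LYP-D3(BJ)/def2-SVP in the gas phase, came out 1.1 kcal/mol too small, which counts as a hit. The barrier in electronic energy above the separated molecules at ωB97M-V/def2-TZVP//B3LYP-D3(BJ)/def2-SVP in the gas phase of the dimethoxymethyl member lies 3.1 kcal/mol below that of the 2-fluorophenyl member. For a second look at the pair, the barrier in electronic energy above the separated molecules at B3LYP-D3(BJ)/def2-SVP in the gas phase for the 2-fluorophenyl member, 4.5 kcal/mol, is higher than that for the dimethoxymethyl member, 0.0 kcal/mol.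

Now to the transition states themselves, where a chemist wants to see the bonds. By bond order is meant the Wiberg bond order in the IAO basis, by charge the IAO charge, at B3LYP-D3(BJ)/def2-SVP. On the reaction path, the transition state is early in both members. The group stands on C4. The bond to ask about next is C4-C6, and then S3-C5, along with the charges on the carbons they join. The two members are about the same in the share of its change in bond order that C4-C6 has made, the share of its change in bond order that S3-C5 has made, the charge on C4, the charge on C6 and the charge on C5, all at the transition state. C4-C6 is further along than S3-C5 at the transition state of the dimethoxymethyl member.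

Where does each reaction end up? At the product end, the reaction energy in electronic energy between the separate, relaxed molecules of the two sides at ωB97M-V/def2-TZVP//B3LYP-D3(BJ)/def2-SVP in the gas phase for the dimethoxymethyl member, -56.0 kcal/mol, is lower than that for the 2-fluorophenyl member, -52.2 kcal/mol.

One reacting atom is left to look at, S3. The charge on S3 at the transition state of the dimethoxymethyl member, -0.07 e, is more negative than that at the transition state of the 2-fluorophenyl member, -0.02 e. Does the charge on S3 go along with the barrier in this pair?

In this pair the lower barrier in electronic energy above the separated molecules at ωB97M-V/def2-TZVP//B3LYP-D3(BJ)/def2-SVP in the gas phase goes with the more negative charge on S3 at the transition state.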